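Question: Starting from the structures of the two reactants, trace which bonds change on the way to the ring product, where the transition state lies and how high the barrier is.

Answer: The path starts at the reactant end, with the two molecules on the left of this scheme: `CC(=O)c1cccc([C:6]#[N+:8][S-:2])c1.N#C[C:7]#[C:1]C#N>>CC(=O)c1cccc(-[c:6]2[n:8][s:2][c:1](C#N)[c:7]2C#N)c1`. As drawn, from left to right, this step is a 1,3-dipolar cycloaddition of a nitrile sulfide to an alkyne. One reactant is a benzene ring with an acetyl group and, in the meta position to it, the carbon C6. C6 carries a triple bond to N8, which holds a formal positive charge, and N8 is bonded to S2, which holds a formal negative charge. C6 and S2 are the two ends of this three-atom unit. In the other reactant, C7 and C1 are joined by a triple bond, and each of them carries one cyano group. Nothing links C6 to C7 or S2 to C1 here.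

Reading the right side of the scheme, two bonds form: C6-C7 and S2-C1. Each new bond joins an end of the three-atom unit to an end of the carbon-carbon triple bond: C6 goes to C7, and S2 goes to C1. C6-N8 and C7-C1 are triple bonds on the left of the scheme and ring bonds on the right. The drawn product holds a new five-membered ring of one nitrogen, one sulfur and three carbons, with the two cyano groups on neighbouring ring carbons and the acetylphenyl group on the third. S2 stays bonded to N8, and C6 stays bonded to its benzene ring.

The path needs two conventions. Energies are given in electronic energy at B3LYP-D3(BJ)/def2-SVP in the gas phase, unless something else is named, and a barrier is counted from the complex of the two partners. The bond orders are of Wiberg's kind, in the IAO basis.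

The pair of bonds to look at is C6-C7 and S2-C1, on the stretch of the path in which the bonds change. 25% into the stretch of the path in which the bonds change, the electronic energy at B3LYP-D3(BJ)/def2-SVP in the gas phase stands at 8.6 kcal/mol above the complex of the two partners; C6-C7 is 2.59 Å long (bond order 0.12), S2-C1 is 2.56 Å long (0.24).

Where does the transition state lie? The transition state comes at 33% of the stretch of the path in which the bonds change.

How high does it stand? The calculation finds a 9.3 kcal/mol barrier in electronic energy above the complex of the two partners at B3LYP-D3(BJ)/def2-SVP in the gas phase. Beside it stands an 8.9 kcal/mol barrier in electronic energy above the complex of the two partners at ωB97M-V/def2-TZVP//B3LYP-D3(BJ)/def2-SVP in the gas phase.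

How far have the two forming bonds come at this saddle point? The two forming bonds have made 20% of their change in bond order at the transition state, on average: by that measure (under 40% early, over 60% late) it is early; where it lies on the way, in per cent of the stretch, is another measure.

Along the path the bonds change in one stage.

Now the view goes back to C6-C7 and S2-C1, the two bonds of the new ring that are drawn as forming. 98% into the stretch of the path in which the bonds change, the electronic energy at B3LYP-D3(BJ)/def2-SVP in the gas phase stands at 51.3 kcal/mol below the complex of the two partners; C6-C7 is 1.53 Å long (bond order 1.12), S2-C1 is 1.84 Å long (1.09).

The point at 98% of that stretch is not the path's end: its energy stands 17.4 kcal/mol above the minimum at the product end of the path. For the step as drawn the calculation gives a reaction energy in electronic energy between the minima at the two ends of the path at B3LYP-D3(BJ)/def2-SVP in the gas phase that comes to -68.7 kcal/mol. For steps much like this one the more reliable ωB97M-V/def2-TZVP puts the reaction energy about 14 kcal/mol lower than B3LYP-D3(BJ)/def2-SVP does, which would make it about -83 kcal/mol for this step.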